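`CC(C)[S@@:4](=O)[O:5][CH2:8][C:7](Cl)=[CH2:3]`

Five atoms make up the ring in which the bonds change: S4, O5, C8, C7 and C3, in the step `CC(C)[S@@:4](=O)[O:5][CH2:8][C:7](Cl)=[CH2:3]>>CC(C)[S:4](=O)([CH2:3][C:7](Cl)=[CH2:8])=[O:5]`. In the reactant these atoms form an open chain in that order, and its two ends, S4 and C3, have yet to meet. As drawn, from left to right, this step is a [2,3] rearrangement of an allyl sulfinate to an allyl sulfone.

Which bonds have to change? S4 carries the isopropyl group, a doubly bonded oxygen and O5, and O5 is bonded to the methylene carbon C8. The reactant's carbon-carbon double bond joins C7 to the terminal carbon C3, and C7 bears the chlorine. C3-S4 forms and C8-O5 breaks. C7-C8 rises to a double bond, C3-C7 drops to a single bond, and O5-S4 rises to a double bond. The chlorine stays on C7 and the isopropyl group stays on S4.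

Do these changes come as one event, or does the path divide? Along the path the bonds change in one stage.

How long are the two reacting bonds at the saddle point? The optimised structure has 2.52 Å for C3-S4 and 2.02 Å for C8-O5 at the transition state. For scale, the carbon-oxygen bond starts out with a C8-O5 distance of 1.42 Å at the reactant end of the path, and the new carbon-sulfur bond arrives at a C3-S4 distance of 1.84 Å at the product end of the path.

How far has each bond come? The bond orders are of Wiberg's kind, in the IAO basis and the charges are IAO charges, at B3LYP-D3(BJ)/def2-SVP. The saddle point carries a bond order of 0.24 for C3-S4 at the transition state and a bond order of 0.39 for C8-O5. Within the three-carbon unit it carries a bond order of 1.39 for C7-C8 and a bond order of 1.48 for C3-C7. In terms of progress, C3-S4 has covered 32% of the way to its product bond order, while C8-O5 has covered 60% of the way to its product bond order. Along the path C3-S4 lags behind C8-O5.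

Where between reactant and product does this point lie? The saddle point is central, and the two forming and breaking bonds have made 46% of their change in bond order on average at the transition state. The pair of bonds shows a synchronicity of 0.69 at the transition state.

What happens to the charges on O5 and S4 as the carbon-oxygen bond stretches? The path opens with O5 with a charge of -0.56 e at the reactant end of the path and S4 with a charge of 1.20 e. It then reaches O5 with a charge of -0.73 e at the transition state and S4 with a charge of 1.41 e.

Which of the two bonds carries the motion across the saddle point? This structure has a single imaginary frequency of 347i cm-1. Of the stretching of the two forming and breaking bonds in the imaginary mode, C8-O5 makes up 85%.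

How high is the climb to this point? Here the level is PBE0-D3(BJ)/def2-TZVP//B3LYP-D3(BJ)/def2-SVP in the gas phase, energies are told in free energy (harmonic, 1 M) and a barrier is measured from the reactant at its lowest located minimum, save where something else is named. The calculation gives a 30.9 kcal/mol barrier above the reactant at its lowest located minimum, in free energy (harmonic, 1 M) at PBE0-D3(BJ)/def2-TZVP//B3LYP-D3(BJ)/def2-SVP in the gas phase.

Where does the step end? The sulfone closes it with a reaction energy that comes to -12.5 kcal/mol between the reactant and the product, each at its lowest located minimum, in free energy (harmonic, 1 M) at PBE0-D3(BJ)/def2-TZVP//B3LYP-D3(BJ)/def2-SVP in the gas phase.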